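The two reactants can be read directly from their drawn structures. The diene `C[C:8]1=[CH:3]C[CH:2]=[CH:7]1` is a five-membered carbocycle whose two double bonds run from C3 to C8 and from C7 to C2, with a ring methylene group closing the ring between C3 and C2. A methyl group sits on C8, an inner carbon of the diene unit, and C3 is the terminus next to it; C2 is the terminus remote from it. The partner `N#C[C:5](C#N)=[CH2:9]` has one double bond, C5-C9. Both cyano groups sit on C5, and C9 is a plain methylene end.

With two unlike ends on each partner, the fork lies in which end meets which. On the para path, `C[C:8]1=[CH:3]C[CH:2]=[CH:7]1.N#C[C:5](C#N)=[CH2:9]>>C[C:8]1=[CH:7][C@H:2]2C[C@@H:3]1[CH2:9][C:5]2(C#N)C#N`, the new bonds are C3-C9 and C2-C5. On the meta path, `C[C:8]1=[CH:3]C[CH:2]=[CH:7]1.N#C[C:5](C#N)=[CH2:9]>>C[C:8]1=[CH:7][C@@H:2]2C[C@H:3]1[C:5](C#N)(C#N)[CH2:9]2`, the new bonds are C3-C5 and C2-C9. In either case C3-C8, C7-C2 and the bond between C5 and C9 each drop to a single bond, C8-C7 rises to a double bond, and the reacting atoms form a ring of six atoms at the transition state. The products, `CC1=C[C@H]2C[C@@H]1CC2(C#N)C#N` and `CC1=C[C@@H]2C[C@H]1C(C#N)(C#N)C2`, differ only in where the carbon bearing the two cyano groups stands relative to the methyl-bearing carbon.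

From the structures alone, the forecaster reasoned that the methylene end C9 would be the site that bonds readily, with the bond to C5 trailing. The forecaster pictured positive charge spread over the part of the diene not yet bonded. It reasoned that the methyl group on C8 would raise the orbital coefficient at C3, and that it would support that charge best once C9 is attached to C3. The forecaster thought that in the meta arrangement the methyl group would also help, but that the pairing of coefficients would run against what the methyl group prefers. The forecaster expected that the para path would have the lower barrier, and it judged that one methyl group should give only a small gap.

For the energies, what follows is electronic energy at ωB97M-V/def2-TZVP on geometries from B3LYP-D3(BJ)/def2-SVP in the gas phase wherever nothing else is named, with each barrier counted from the separated molecules. On the question of which path, the blind forecast that the para path would have the lower barrier holds: the barrier in electronic energy above the separated molecules at ωB97M-V/def2-TZVP//B3LYP-D3(BJ)/def2-SVP in the gas phase on the para path, 5.0 kcal/mol, is lower than that on the meta path, 6.2 kcal/mol. Turning to the size of the separation, the blind forecast of 1.8 kcal/mol for the gap by which the para path would lie below the other, both barriers taken in electronic energy above the separated molecules at ωB97M-V/def2-TZVP//B3LYP-D3(BJ)/def2-SVP in the gas phase, came out 0.6 kcal/mol too large, which counts as a hit.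

Set against each other from the common zero, the barrier in electronic energy above the separated molecules at ωB97M-V/def2-TZVP//B3LYP-D3(BJ)/def2-SVP in the gas phase of the para path lies 1.2 kcal/mol below that of the meta path. In the calculation, the para path is favoured over the meta path, of the paths computed. The products offer a second point of contrast: the reaction energy in electronic energy between the separate, relaxed molecules of the two sides at ωB97M-V/def2-TZVP//B3LYP-D3(BJ)/def2-SVP in the gas phase on the meta path, -33.8 kcal/mol, and that on the para path, -33.7 kcal/mol, are about the same.

What distinguishes the two saddle points is then a matter of bonds and charges, for which bond orders are Wiberg bond orders in the IAO basis and charges are IAO charges, at B3LYP-D3(BJ)/def2-SVP. As to position along the path, the transition state is early in both paths. Within each path the two new bonds can be asked about separately: at the para transition state, C3-C9 is further along than C2-C5, and at the meta transition state, C3-C5 is less advanced than C2-C9. On the overall measures, the two paths are about the same in the mean share of their change in bond order that the two forming bonds have made and the synchronicity, all at the transition state.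

The charges on the diene termini do differ between the paths. At the terminus beside the methyl-bearing carbon, the charge on C3 at the para transition state, -0.12 e, is more negative than that at the meta transition state, -0.09 e. At the remote terminus, the charge on C2 at the para transition state, -0.08 e, is more positive than that at the meta transition state, -0.11 e. On the other partner, the optimised para structure carries -0.21 e on C9 at the para transition state and -0.15 e on C5, while the meta structure carries -0.22 e on C9 at the meta transition state and -0.14 e on C5.

A last matter is how the two barriers stand at the level of the geometries themselves, where the barrier in electronic energy above the separated molecules at B3LYP-D3(BJ)/def2-SVP in the gas phase on the meta path, -0.3 kcal/mol, and that on the para path, -0.9 kcal/mol, are about the same.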